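Question: in the step `C[O:7][C:8]Cl.COC(=O)c1ccc([SiH3:5])cc1>>COC(=O)c1ccc([SiH2:5][C@H:8](Cl)[O:7]C)cc1`, which bonds have to be made and broken, between which atoms, and what does each molecule on the two sides bring to them? C8-Si5 and C8-H5 have to be made, and Si5-H5 has to be broken. The step drawn here, read from left to right, is an insertion of a singlet carbene into the Si-H bond of a hydrosilane. The left side holds two separate molecules. The first, `C[O:7][C:8]Cl`, is chloromethoxycarbene: its carbon C8 has two neighbours as drawn, a chlorine atom and the methoxy oxygen O7, and it bears no hydrogen. The second, `COC(=O)c1ccc([SiH3:5])cc1`, is a methyl benzoate with a silyl group para to the ester group on the six-membered ring; its silicon Si5 bears three hydrogens, and H5 is the one of them that moves. The right side holds a single molecule, `COC(=O)c1ccc([SiH2:5][C@H:8](Cl)[O:7]C)cc1`, in which the two molecules of the left side are joined through C8-Si5. The three bonds that change run among only three atoms: C8, Si5 and H5. On the product side C8 has four different neighbours and is drawn as a stereocentre with one defined configuration, while neither reactant is drawn with a stereocentre. Si5 has lost H5 and has C8 in its place, and the former H5 stands on C8. The silicon atom now links the benzene ring to C8. Throughout this class two molecules become one; each reaction energy is the difference between the separate, relaxed molecules of the two sides: what the product side has, less what the reactant side has; a single level serves throughout, B3LYP-D3(BJ)/def2-SVP in the gas phase, for geometries and harmonic frequencies too; the free energies refer to 298.15 K and to ideal gases at 1 atm each; by the entropy term is meant minus the temperature times the step's change of entropy: plus where entropy falls, minus where it rises. The correction of this step is +17.8 kcal/mol: its reaction energy is -63.7 kcal/mol in electronic energy and -45.9 kcal/mol in free energy. +13.6 kcal/mol is the entropy term by itself: two freely moving molecules have become one, which trades translation and rotation for vibration; beside the entropy term stands +4.2 kcal/mol of zero-point energy and thermal enthalpy. Over 30,148 computed steps of every class in which two molecules become one (up to 28 non-hydrogen atoms), the median of the corrections is +18.1 kcal/mol and four in five fall between +16.0 kcal/mol and +19.8 kcal/mol; a step of an unknown class can go by the rule by the count of molecules: add 18.1 kcal/mol to its electronic reaction energy, with a margin of 2.1 kcal/mol. That margin comes from the classes counted, most of them cycloadditions, and does not hold for every class: many steps that join two molecules add only about 15 kcal/mol. Within the class, over 41 counted steps, the correction has its median at +16.6 kcal/mol; +15.4 kcal/mol to +18.3 kcal/mol holds four of five; this step lies inside that range. On a further step of the class the estimate of the reaction energy in free energy is its electronic reaction energy plus 16.6 kcal/mol, with a margin of 1.7 kcal/mol, and at least four in five of the counted corrections lie that near the median; the margins told here describe the correction's spread, not the reaction energy's accuracy. The rule by the count of molecules, worked on this step, gives -45.6 kcal/mol where the calculation has -45.9 kcal/mol: 0.3 kcal/mol apart, inside that rule's margin of 2.1 kcal/mol. By the class's rule the estimate is -63.7 kcal/mol plus 16.6 kcal/mol, or -47.1 kcal/mol: a gap of 1.2 kcal/mol to the computed -45.9 kcal/mol, inside that rule's margin of 1.7 kcal/mol; on this step the rule by the count of molecules is the closer of the two.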